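Let us put the step on the board and read off the bonds: `CC[N+:2](=[CH2:6])[O-:9].c1ccc(N=[C:5]=[S:3])cc1>>CC[N:2]1[CH2:6]/[C:5](=N/c2ccccc2)[S:3][O:9]1`. C6-C5 forms and O9-S3 forms, so two new bonds are needed. C6-N2 drops to a single bond and C5-S3 drops to a single bond. No bond drawn on the left breaks outright. On the left N2 carries a formal plus and O9 a formal minus; on the right both are neutral. The product holds a five-membered ring. Walking round it we meet N2, C6, C5, S3 and O9, then N2 again. C5 keeps its double bond to the nitrogen that carries the phenyl group, and that nitrogen now stands outside the ring.

The step drawn here, read from left to right, is a 1,3-dipolar cycloaddition of a nitrone to an isothiocyanate. This way round at the carbon-sulfur double bond is one of several ways in which these two partners could add: at either double bond of the isothiocyanate group, and either way round at each; calculation alone does not settle which way such partners take in an experiment.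

So what do we want to ask of this step? How high is its saddle point? Counted from which starting point? How far does the number move when the same structures go to other levels of theory? And where does the path end?

We need a convention before any energy: unless something else is named, an energy here is an electronic energy at ωB97M-V/def2-TZVP on geometries from B3LYP-D3(BJ)/def2-SVP in the gas phase and a barrier is counted from the separated molecules. For this saddle point the calculation gives a barrier of 19.5 kcal/mol in electronic energy above the separated molecules at ωB97M-V/def2-TZVP//B3LYP-D3(BJ)/def2-SVP in the gas phase.

Now we move the zero. The two partners also form a complex, a minimum of its own at the reactant end of the path. From there we count a barrier of 23.6 kcal/mol in electronic energy above the complex of the two partners at ωB97M-V/def2-TZVP//B3LYP-D3(BJ)/def2-SVP in the gas phase. How far apart do the two zeros lie at the level of the geometries? Counted from the complex of the two partners the barrier in electronic energy at B3LYP-D3(BJ)/def2-SVP in the gas phase is 5.8 kcal/mol higher than counted from the separated molecules. Keep basis-set superposition in mind: with a double-zeta basis, partners that sit close use each other's basis functions, so the complex and the saddle point both come out a few kcal/mol too low relative to the separated molecules.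

Next we hold the structures still and change the method alone. One set of structures, the saddle point and the minima on both sides as optimised at B3LYP-D3(BJ)/def2-SVP, gives a barrier in electronic energy above the separated molecules in the gas phase of 13.7 kcal/mol at B3LYP-D3(BJ)/def2-SVP, 12.8 kcal/mol at B3LYP-D3(BJ)/6-31G(d), 18.2 kcal/mol at B3LYP-D3(BJ)/def2-TZVP, 18.3 kcal/mol at M06-2X/6-311+G(d,p) and 19.5 kcal/mol at ωB97M-V/def2-TZVP. We take the shifts in turn, with the level of the geometries as our reference. To begin, set against B3LYP-D3(BJ)/def2-SVP, B3LYP-D3(BJ)/6-31G(d)//B3LYP-D3(BJ)/def2-SVP moves the barrier, counted from the separated molecules, by 0.9 kcal/mol: the two values count as about the same; both barriers are in electronic energy in the gas phase. Next, set against B3LYP-D3(BJ)/def2-SVP, B3LYP-D3(BJ)/def2-TZVP//B3LYP-D3(BJ)/def2-SVP raises the barrier, counted from the separated molecules, by 4.5 kcal/mol; both barriers are in electronic energy in the gas phase. Then, set against B3LYP-D3(BJ)/def2-SVP, M06-2X/6-311+G(d,p)//B3LYP-D3(BJ)/def2-SVP raises the barrier, counted from the separated molecules, by 4.6 kcal/mol; both barriers are in electronic energy in the gas phase.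

Two solvents go on the board last, each in two continuum models. For the one, at B3LYP-D3(BJ)/def2-SVP, in electronic energy, a conductor-like polarizable continuum model of acetonitrile in place of the gas phase moves the barrier, counted from the separated molecules, by 0.8 kcal/mol: the two values count as about the same. Alongside that, at B3LYP-D3(BJ)/def2-SVP, in electronic energy, the SMD (solvation model based on density) continuum model of acetonitrile in place of the gas phase moves the barrier, counted from the separated molecules, by 0.8 kcal/mol: the two values count as about the same. For the other, at B3LYP-D3(BJ)/def2-SVP, in electronic energy, a conductor-like polarizable continuum model of toluene in place of the gas phase moves the barrier, counted from the separated molecules, by 0.4 kcal/mol: the two values count as about the same. Beside it, at B3LYP-D3(BJ)/def2-SVP, in electronic energy, the SMD (solvation model based on density) continuum model of toluene in place of the gas phase moves the barrier, counted from the separated molecules, by 0.1 kcal/mol: the two values count as about the same.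

That leaves the far end of the path. The step has a 7.6 kcal/mol reaction energy in electronic energy between the minima at the two ends of the path at B3LYP-D3(BJ)/def2-SVP in the gas phase. We also write down a 1.3 kcal/mol reaction energy in electronic energy between the minima at the two ends of the path at ωB97M-V/def2-TZVP//B3LYP-D3(BJ)/def2-SVP in the gas phase.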